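In the reaction of `C=[N+]([O-])CC(=O)OC` with `C=CC(=O)OC`, which bonds change, where does the transition state lie, how high is the barrier, and in what order do the new bonds develop?

The reaction as drawn is `COC(=O)C[N+:6](=[CH2:5])[O-:8].COC(=O)[CH:4]=[CH2:2]>>COC(=O)C[N:6]1[CH2:5][CH2:2][C@H:4](C(=O)OC)[O:8]1`. As drawn, from left to right, this step is a 1,3-dipolar cycloaddition of a nitrone to an alkene.

Start with the nitrone. N6 carries the formal positive charge and O8 the formal negative charge. N6 has three neighbours: O8, the methylene carbon C5 through a double bond, and a methylene group that leads on to a methyl ester. C5 bears only hydrogens beside N6. On the alkene, C2 is the unsubstituted methylene end, and C4 carries one hydrogen and the methoxycarbonyl group. The methoxycarbonyl group of the alkene sits directly on a reacting atom, C4, whereas the ester group of the nitrone stands one carbon away from N6.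

The labels give the connections: C5 joins C2 and O8 joins C4, so two bonds form, C5-C2 and O8-C4. In the same step C5-N6 drops to a single bond and C2-C4 drops to a single bond. The drawn product holds a five-membered ring of N6, C5, C2, C4 and O8, and C4 is a stereocentre in the drawing. Neither N6 nor O8 carries a formal charge in the product. What remains open is how the two new bonds develop along the path and where the energy maximum stands.

Throughout, unless the sentence names something else, read every energy as electronic energy at B3LYP-D3(BJ)/def2-SVP in the gas phase and every barrier as measured from the complex of the two partners. Likewise, the bond orders are of Wiberg's kind, in the IAO basis and the charges are IAO charges.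

Take the pairs C5 with C2 and O8 with C4 along the path. 24% into the stretch of the path in which the bonds change, the electronic energy at B3LYP-D3(BJ)/def2-SVP in the gas phase stands at 6.3 kcal/mol above the complex of the two partners; C5-C2 is 2.34 Å long (bond order 0.20), O8-C4 is 2.43 Å long (0.12).

Where does the transition state lie? The transition state lies at 42% of the stretch of the path in which the bonds change. What do C5-C2 and O8-C4 look like there? 42% into the stretch of the path in which the bonds change, the electronic energy at B3LYP-D3(BJ)/def2-SVP in the gas phase stands at 9.3 kcal/mol above the complex of the two partners; C5-C2 is 2.03 Å long (bond order 0.48), O8-C4 is 2.28 Å long (0.26). This transition state is endo, with the carbonyl group of the ester on C4 s-cis to the C2-C4 double bond, and its reacting atoms form a ring of five atoms.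

How high is the barrier? The calculation gives a 9.3 kcal/mol barrier at B3LYP-D3(BJ)/def2-SVP in the gas phase, in electronic energy, above the complex of the two partners. Beside it stands a 13.5 kcal/mol barrier at ωB97M-V/def2-TZVP//B3LYP-D3(BJ)/def2-SVP in the gas phase, in electronic energy, above the complex of the two partners.

How far have C5-C2 and O8-C4 come in bond order at the transition state? At the transition state the two forming bonds stand, on average, at 37% of their change in bond order; under 40% counts as early and over 60% as late, so it is early; the per cent of the stretch measures something else, the place on the way.

Do C5-C2 and O8-C4 change together or one after the other? Along the path O8-C4 lags behind C5-C2. In numbers, C5-C2 has made half of its change by 44% of the stretch of the path in which the bonds change, and O8-C4 has made half of its change by 66% of that stretch. The path has a single stage.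

The atoms to look at are again O8 with C4 and C5 with C2. 75% into the stretch of the path in which the bonds change, the electronic energy at B3LYP-D3(BJ)/def2-SVP in the gas phase stands at 1.8 kcal/mol below the complex of the two partners; C5-C2 is 1.61 Å long (bond order 0.90), O8-C4 is 1.94 Å long (0.57). The point at 75% of that stretch is not the path's end: its energy stands 19.0 kcal/mol above the minimum at the product end of the path. For the step the calculation gives a -20.8 kcal/mol reaction energy at B3LYP-D3(BJ)/def2-SVP in the gas phase, in electronic energy, between the minima at the two ends of the path.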